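Start with the two drawings, and look at what sits on the reacting atoms. The hydrogen member is `O=c1o[cH:5][c:2](-c2ccccc2)[cH:6][cH:7]1.[CH:1]#[CH:8]>>O=C1O[C@H:5]2[C:2](c3ccccc3)=[CH:6][C@@H:7]1[CH:1]=[CH:8]2`, and the hydroxymethyl member is `O=c1o[cH:5][c:2](-c2ccccc2)[cH:6][cH:7]1.OC[C:1]#[CH:8]>>O=C1O[C@@H:5]2[C:2](c3ccccc3)=[CH:6][C@H:7]1[C:1](CO)=[CH:8]2`. What do you see on the ring? C5 carries a hydrogen and is bonded to the ring oxygen. C7 carries a hydrogen and is bonded to the carbonyl carbon. A phenyl group sits on C2, next to C5, and that ring is identical in both members. What about the alkyne? C8 carries a hydrogen in both, while C1 carries a hydrogen in one member and a hydroxymethyl group in the other. Two bonds form, C7-C1 and C5-C8. In the ring, C6-C2 rises to a double bond, C7-C6 drops to a single bond and C2-C5 drops to a single bond, while in the alkyne C1-C8 drops from a triple to a double bond. The one change therefore sits directly on an atom that gains a bond.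

What would a chemist expect from the structures alone? The forecaster reasoned that a saturated group offers no conjugation to the triple bond. The group should add some repulsion near the forming C7-C1 bond and should make the alkyne slightly less reactive. The forecaster judged that a weak contact from the hydroxyl to the lactone would offset only a small part of this. The forecaster expected the hydrogen member to have the lower barrier and guessed the size of the gap.

Unless something else is named, an energy here is an electronic energy at ωB97M-V/def2-TZVP on geometries from B3LYP-D3(BJ)/def2-SVP in the gas phase, and a barrier is counted from the separated molecules. The blind forecast that the hydrogen member would have the lower barrier does not hold: the barrier in electronic energy above the separated molecules at ωB97M-V/def2-TZVP//B3LYP-D3(BJ)/def2-SVP in the gas phase for the hydrogen member, 21.4 kcal/mol, is higher than that for the hydroxymethyl member, 19.4 kcal/mol. Set side by side, the barrier in electronic energy above the separated molecules at ωB97M-V/def2-TZVP//B3LYP-D3(BJ)/def2-SVP in the gas phase of the hydroxymethyl member lies 2.0 kcal/mol below that of the hydrogen member. As for the size of the gap, the blind forecast of 2.0 kcal/mol for the gap by which the hydrogen member would lie below the other, both barriers taken in electronic energy above the separated molecules at ωB97M-V/def2-TZVP//B3LYP-D3(BJ)/def2-SVP in the gas phase, came out 4.0 kcal/mol too large.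

Now look at each transition state. Where do you look? At C7-C1, the forming bond on the atom that carries the group, and then at C5-C8. By bond order is meant the Wiberg bond order in the IAO basis, at B3LYP-D3(BJ)/def2-SVP. The two members are about the same in the mean share of their change in bond order that the two forming bonds have made, the share of its change in bond order that C7-C1 has made and the share of its change in bond order that C5-C8 has made, all at the transition state. How evenly do the two forming bonds change? The synchronicity at the transition state of the hydroxymethyl member, 0.78, is smaller than that at the transition state of the hydrogen member, 0.89. Where does each transition state stand on the path? The transition state is early in both members. And where does the step end? The reaction energy in electronic energy between the separate, relaxed molecules of the two sides at ωB97M-V/def2-TZVP//B3LYP-D3(BJ)/def2-SVP in the gas phase for the hydroxymethyl member, -43.3 kcal/mol, is lower than that for the hydrogen member, -41.7 kcal/mol. For a final look you go back to the method behind the geometries, where the barrier in electronic energy above the separated molecules at B3LYP-D3(BJ)/def2-SVP in the gas phase for the hydroxymethyl member, 15.3 kcal/mol, is lower than that for the hydrogen member, 17.6 kcal/mol.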